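The bonds at stake in `C[C@@H:7]1[O:9][CH:6]=[C:2]1c1ccoc1>>C/[CH:7]=[C:2](\c1ccoc1)[CH:6]=[O:9]` are O9-C7, O9-C6, C2-C7 and C6-C2. On the left, C7, O9, C6 and C2 make up a four-membered ring. C7 carries the methyl group and a hydrogen, C2 carries the furan ring, and the ring's double bond joins C2 to C6. O9-C7 breaks, and the four-membered ring opens. O9-C6 rises to a double bond, C6-C2 drops to a single bond, and C2-C7 rises to a double bond. On the right stands an open chain: C6 has become an aldehyde carbon, and C2 bears the furan ring, the aldehyde group and the double bond to C7. The step drawn here, read from left to right, is a four-electron ring opening of a 2H-oxete.

How high is the saddle point of this step above the reactant, and how far does that number differ from level to level? The saddle point and the minima on both sides were optimised at B3LYP-D3(BJ)/def2-SVP, and every other level enters as a single point on these optimised structures. The level is B3LYP-D3(BJ)/def2-SVP in the gas phase and the energies are given in electronic energy, unless something else is named; a barrier is counted from the reactant at its lowest located minimum.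

What does each single point do to the barrier of this ring opening? Set against B3LYP-D3(BJ)/def2-SVP, B3LYP/6-31G(d)//B3LYP-D3(BJ)/def2-SVP moves the barrier, counted from the reactant at its lowest located minimum, by 0.0 kcal/mol, which counts as about the same, both in electronic energy in the gas phase. The next single point brings in a second functional. Set against B3LYP-D3(BJ)/def2-SVP, PBE0-D3(BJ)/def2-SVP//B3LYP-D3(BJ)/def2-SVP raises the barrier, counted from the reactant at its lowest located minimum, by 3.5 kcal/mol, both in electronic energy in the gas phase. The last one keeps that functional and changes the basis set. Set against B3LYP-D3(BJ)/def2-SVP, PBE0-D3(BJ)/def2-TZVP//B3LYP-D3(BJ)/def2-SVP raises the barrier, counted from the reactant at its lowest located minimum, by 2.3 kcal/mol, both in electronic energy in the gas phase.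

Now the barriers themselves, in the same order, opening with the level of the optimisation. The calculation assigns the step a barrier of 24.4 kcal/mol in electronic energy above the reactant at its lowest located minimum at B3LYP-D3(BJ)/def2-SVP in the gas phase. The first single point yields a barrier of 24.4 kcal/mol in electronic energy above the reactant at its lowest located minimum at B3LYP/6-31G(d)//B3LYP-D3(BJ)/def2-SVP in the gas phase. Next in the order stands a barrier of 27.8 kcal/mol in electronic energy above the reactant at its lowest located minimum at PBE0-D3(BJ)/def2-SVP//B3LYP-D3(BJ)/def2-SVP in the gas phase. The last single point brings a barrier of 26.7 kcal/mol in electronic energy above the reactant at its lowest located minimum at PBE0-D3(BJ)/def2-TZVP//B3LYP-D3(BJ)/def2-SVP in the gas phase.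

What remains is the energy between the two sides, the four-membered ring on the left and the open chain with its aldehyde group on the right. For the level of the optimisation, the calculation arrives at a reaction energy in electronic energy between the separate, relaxed molecules of the two sides at B3LYP-D3(BJ)/def2-SVP in the gas phase that comes to -26.6 kcal/mol. The first single point has a reaction energy in electronic energy between the separate, relaxed molecules of the two sides at B3LYP/6-31G(d)//B3LYP-D3(BJ)/def2-SVP in the gas phase that comes to -25.1 kcal/mol. Next in the order comes a reaction energy in electronic energy between the separate, relaxed molecules of the two sides at PBE0-D3(BJ)/def2-SVP//B3LYP-D3(BJ)/def2-SVP in the gas phase that comes to -22.0 kcal/mol. The last single point closes the series with a reaction energy in electronic energy between the separate, relaxed molecules of the two sides at PBE0-D3(BJ)/def2-TZVP//B3LYP-D3(BJ)/def2-SVP in the gas phase that comes to -22.1 kcal/mol.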